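Which bonds have to be made and broken, named by their atom labels, in `C/[N:2]=[CH:4]/C.C[C:7](=O)[O:9]O>>C[N:2]([C:7](C)=O)[CH:4](C)[O:9]O`? This step is classed by the bonds that change in it: a carbon-nitrogen bond forms, a carbon-oxygen bond forms, a carbon-oxygen bond breaks and a carbon-nitrogen double bond becomes a single bond; the other members are steps that start from two molecules, taken from a public data set and computed anew, that share this pattern. For the class it counts which bonds change and which of them share an atom, nothing else in the molecules; no member has more than 10 non-hydrogen atoms.

Which atoms carry these changes here? N2-C7 forms and C4-O9 forms, C7-O9 breaks, and C4-N2 drops to a single bond.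

What is the first molecule? `C/[N:2]=[CH:4]/C` is an imine. N2 carries a methyl group and is double-bonded to C4, and C4 carries a methyl group and one hydrogen. As drawn, the two methyl groups stand trans across the double bond.

What is the second molecule? `C[C:7](=O)[O:9]O` is peracetic acid. C7 is a carbonyl carbon that carries a methyl group and a doubly bonded oxygen, and its third bond goes to O9. O9 is joined in turn to the hydroxyl oxygen of the peroxy unit.

What do the reacting atoms form at the saddle point? N2, C7, O9 and C4 form a ring of four atoms in the transition state.

What is new in the product? N2 is now an amide nitrogen that bears the acetyl group, and C4 bears a hydroperoxy group through O9, beside its methyl group, its hydrogen and N2.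

The geometries come from B3LYP-D3(BJ)/def2-SVP; the barriers, electronic energies in the gas phase, count from the separated molecules.

This step's barrier is 44.7 kcal/mol at B3LYP/def2-SVP and 37.4 kcal/mol at B3LYP-D3(BJ)/def2-SVP: it moves by -7.3 kcal/mol. In its class, 70 steps computed alike, the same change comes to -5.7 kcal/mol in the median and to between -7.2 kcal/mol and -4.4 kcal/mol in eight of ten: this step lies under the lower end of that span. What carries over to a next step computed alike is the barrier at B3LYP/def2-SVP plus the class's median, with an allowance of 1.5 kcal/mol, as an estimate of the barrier at B3LYP-D3(BJ)/def2-SVP: it held in eight of ten or more of these steps. If nothing is added, this step's barrier at B3LYP/def2-SVP is 7.3 kcal/mol off the one at B3LYP-D3(BJ)/def2-SVP; with the median added the sum reads 39.0 kcal/mol and misses by 1.6 kcal/mol: outside the allowance. This step belongs to the 70 steps counted.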